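I start with the drawing: `c1cnc(OC[CH:7]=[CH2:8])[c:4]c1O[C@@H]1c2c(ccc(C#N)c2)OC(C)([C@H]1O)C>>CC1(Oc2c(cc(C#N)cc2)[C@H]([C@@H]1O)Oc1[c:4]2c(ncc1)OC[C@H:7]2[CH2:8])C`. C4 carries no hydrogen and holds the unpaired electron. One ring neighbour of C4 bears the allyloxy group. The other bears the ether oxygen that links the pyridine ring to the bicyclic unit with the cyano group. The tether runs from the ring through an oxygen and a methylene group to C7, and C8 is the terminal alkene carbon. One bond has to form: C7-C4. C8-C7 turns into a single bond, and C8 becomes a methylene radical. So a new ring closes through C4, C7, the methylene, the oxygen and a ring carbon.

In kind, the step is an attack of an aryl radical on an allyl group that makes a five-membered ring.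

The forecaster judged the aryl radical to be very reactive, because its electron would gain no delocalization. The forecaster expected a strongly exothermic closure, so the transition state should be early. The short tether should cost some energy, because the alkene would have to twist toward the in-plane radical orbital. The allyl group would also have to leave its extended shape at some cost. The forecaster concluded that an early transition state would leave the forming bond long.

Now the saddle point. The optimised structure has C7-C4 at 2.25 Å at the transition state. The guess of 2.30 Å for C7-C4 came out 0.05 Å too long. I take the alkene bond in three pictures: C8-C7 measuring 1.32 Å at the reactant end of the path, C8-C7 measuring 1.35 Å at the saddle point and C8-C7 measuring 1.48 Å at the product end. The product shows C7-C4 measuring 1.53 Å at the product end of the path.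

What is the barrier? Numbers mean gas-phase electronic energy, measured from the path's first minimum. Both energies and geometries are those of a neural network potential, OrbMol v2. The reactant faces a 2.4 kcal/mol barrier. The blind guess of 5.0 kcal/mol for the barrier proved 2.6 kcal/mol too high. Where does the step finish? The computation gives a -28.5 kcal/mol reaction energy from one end of the path to the other. The path was followed from a single initial conformer. The potential imitates ωB97M-V/def2-TZVPD.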